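Read from its structures, the step is `COC(=O)[C:7]#[N+:8][S-:5].O=C(c1ccco1)[CH:2]=[CH2:6]>>COC(=O)[C:7]1=[N:8][S:5][CH2:6][C@H:2]1C(=O)c1ccco1`. In the first molecule, C7 carries a methyl ester group through the ester's carbonyl carbon and is triply bonded to N8, and N8 is singly bonded to S5. N8 bears a formal positive charge and S5 a formal negative charge. S5 is bonded to N8 alone and carries no further group. The second molecule holds the carbon-carbon double bond C2-C6. C2 bears one hydrogen and a ketone carbonyl group, and the carbon of that carbonyl also carries a furan ring, attached through the ring carbon next to the furan oxygen. C6 is a methylene end with two hydrogens and no other group. The step drawn here, read from left to right, is a 1,3-dipolar cycloaddition of a nitrile sulfide to an alkene.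

Two bonds form in this step. C7-C2 forms between the carbon that bears the ester group and the alkene carbon that bears the ketone group. S5-C6 forms between the sulfur and the methylene end. C7-N8 drops to a double bond, and C2-C6 drops to a single bond. Neither of these two bonds is lost, and the nitrogen-sulfur bond is drawn as a single bond on both sides of the arrow. The product contains a new ring of five members: one sulfur, one nitrogen and three carbons. Going round this ring of the product, the atoms run S5, N8, C7, C2, C6, with C6 bonded back to S5. The product is drawn with no formal charges. Its C7 keeps the ester group and is doubly bonded to N8. Its C2 keeps the hydrogen and the ketone group and is now bonded to C7 and C6 as well, which makes it a stereocentre, drawn in one configuration. Its C6 is a ring methylene between C2 and S5. The ester group and the ketone group stand on neighbouring ring carbons, C7 and C2, and the furan ring stays attached to the ketone carbonyl.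

A bond's progress is the share made of its change in Wiberg bond order from end to end of the path; the energies, electronic, in the gas phase, at B3LYP-D3(BJ)/def2-SVP, count from the complex of the two partners. This step's barrier is 8.2 kcal/mol and its reaction energy -37.2 kcal/mol. At the saddle point C7-C2 measures 2.33 Å (bond order 0.24) and S5-C6 measures 2.62 Å (bond order 0.31). 28%: so far, on the mean, the two forming bonds have come at the saddle point; over 410 steps of the class, computed alike, the median is 27%, and the middle eight tenths run from 22% to 32%: this step lies inside that span. Of these steps the half with a reaction energy of -33.6 kcal/mol or under has its saddle points at a median of 26%, the other half at 29%: in this class the bonds have come less far at the saddle points of the more downhill steps; this step is of the more downhill half. From class to class: of the 87 classes computed alike, the third whose median reaction energies are the most downhill (-107.9 kcal/mol to -31.5 kcal/mol) has its classes' saddle points at a median of 27%, the middle third 39%, the third at the uphill end (-9.5 kcal/mol to +39.7 kcal/mol) 51%; this step's class, at -33.6 kcal/mol, is of the first third; for related steps textbooks know this direction, the more downhill the earlier the saddle point, as the Hammond postulate. A next step of this step's class has 5 points to allow for around the class's median: eight of ten or more of its steps keep within that; less far the more downhill that next step is. With the geometries unchanged, a better level, ωB97M-V/def2-TZVP, gives this step a reaction energy of -48.4 kcal/mol. At ωB97M-V/def2-TZVP the median reaction energy for this step's class would be about -44 kcal/mol in place of -33.6 kcal/mol.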